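How high is the barrier that keeps the fluorinated ring of this amide in its chair? The drawing gives the case: `CN(C)c1cccc(c1)-n1c[c:6](c2c(ccc(OC)c2)c1=O)[C:5]([N:9]1[CH2:2][CH2:3][CH:8]([CH2:1][CH2:7]1)[F:4])=O`. Carbonyl C5 hangs on C6 of an isoquinolone core, which bears a methoxy group and, on its ring nitrogen, a dimethylaminophenyl group. C5 is bonded to N9, and from N9 the saturated ring runs through C2, C3, C8, C1 and C7 back to N9, with the fluorine across the ring from N9. The moving part is the chain C7-C1-C8-C3-C2-N9, which takes in every atom of that ring. The motion is a piperidine ring moving out of its chair. In the chair, F4 on C8 is axial. The source of both energies and geometries is a neural network potential, OrbMol v2.

The forecaster began from a plain cyclohexane-type ring and its cost of leaving the chair, then reasoned that N9, held almost flat by delocalisation of its lone pair into the carbonyl, removed some torsional cost around C2 and C7, so that barrier and twist-boat energy both ought to fall a little. The amide plane had to stay largely intact, the forecaster judged, which put most of the puckering change on the C1, C3 and C8 end of the ring. Some strain was thought to remain, with C2 and C7 sitting near the carbonyl oxygen and the aryl group, though that group was taken to rotate a little at small cost. Fluorine F4 seemed too small to matter sterically, and axial on C8 it was credited with a favourable electrostatic relationship to the amide dipole, which made the start a reasonably good chair. Leaving that position was judged to lose a little of this stabilisation while relieving a little axial contact, for a small net effect. The forecast named a half-chair-like transition state on the way to a twist-boat, each placed somewhat below the plain-ring figures.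

The zero is the first minimum, in gas-phase electronic energy. The calculation locates a saddle point 9.2 kcal/mol above the start. The barrier rests on a single initial conformer. The guess for the barrier, 9.5 kcal/mol, turned out 0.3 kcal/mol too high. A chair lies at the start and a twist-boat at the end. Counted from the start, the final form is 5.2 kcal/mol higher. For end minus start the guess was 4.5 kcal/mol, 0.7 kcal/mol too low. The saddle point then demands 4.0 kcal/mol for the reverse step. Further readings follow N9 and its bond to C5. The total of the bond angles around N9 is about 355° in the chair, 359° in the transition structure and about 360° in the twist-boat. The twist about C5-N9 (zero when flat) measures about 0° in the transition state. The potential stands in for ωB97M-V/def2-TZVPD. Whether this chair is the lower of the two was not computed. This is the first leg of a ring inversion; the way on to the other chair was not computed.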